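Start with what sits on and next to the reacting atoms in the reaction as drawn: `CO[B:3](OC)[CH2:9]/[CH:2]=[CH:8]/C.[CH2:5]=[O:1]>>CO[B:3](OC)[O:1][CH2:5][C@@H:8](C)[CH:2]=[CH2:9]`. The step drawn here, read from left to right, is an allylboration of an aldehyde.

What do you have on the left? Two molecules. In the first, B3 bears two methoxy groups and a methylene carbon, C9. From C9 you pass to C2, and C2 is joined by a double bond to C8. What does C8 carry? A methyl group and one hydrogen. C2 carries one hydrogen, and the double bond is drawn trans, with C9 and that methyl group on opposite sides. The second molecule is formaldehyde: C5 with its two hydrogens, joined by a double bond to O1.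

Which bonds must change? Compare the two sides. Two bonds form: C8-C5 forms, joining the carbon with the methyl group to the aldehyde carbon, and B3-O1 forms, joining boron to the aldehyde oxygen. One bond breaks: C9-B3 breaks, parting the methylene carbon from boron. The others change their order: C2-C9 rises to a double bond, C8-C2 drops to a single bond, and O1-C5 drops to a single bond.

Which atoms do these changes touch? B3, C9, C2, C8, C5 and O1. At the saddle point these reacting atoms form a ring of six atoms, and the calculation finds it a boat.

What is new in the product? Boron now bears three oxygens, the two methoxy oxygens and O1, and O1 links B3 to C5. C8 is now a stereocentre, bearing the methyl group, a hydrogen, C5 and C2, and C2 carries the new terminal double bond to C9.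

Counted from the separated molecules: electronic energies, gas phase, geometries from B3LYP-D3(BJ)/def2-SVP throughout. This step's barrier reads 3.6 kcal/mol at B3LYP-D3(BJ)/def2-SVP and 9.2 kcal/mol at B3LYP-D3(BJ)/def2-TZVP, a move by +5.6 kcal/mol. That move has a median of +6.8 kcal/mol in its class (70 steps computed alike) and runs from +5.6 kcal/mol to +8.1 kcal/mol in eight of ten: this step lies at the lower edge of that span. For a next step of this class computed alike: add the class's median to the barrier at B3LYP-D3(BJ)/def2-SVP and allow for 1.3 kcal/mol: in eight of ten or more of these steps the sum lay that near the barrier at B3LYP-D3(BJ)/def2-TZVP. For this step the sum is 10.4 kcal/mol and the barrier at B3LYP-D3(BJ)/def2-TZVP 9.2 kcal/mol: 1.2 kcal/mol apart, within the allowance; taken as it is, the barrier at B3LYP-D3(BJ)/def2-SVP misses that at B3LYP-D3(BJ)/def2-TZVP by 5.6 kcal/mol; this step is itself among the 70 steps counted.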